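Look at the reacting atoms in `COC(=O)[c:7]1nc[cH:5][n:4][n:9]1.CC(=O)[C:2]#[CH:6]>>COC(=O)[c:7]1nc[cH:5][c:2](C(C)=O)[cH:6]1.[N:4]#[N:9]`: what do you find on each of them? C7 carries the methyl ester group, and its ring neighbours are N9 and an unlabelled ring nitrogen. C5 carries a hydrogen, and its ring neighbours are N4 and an unlabelled ring carbon. On the other partner, C2 carries the acetyl group and C6 carries a hydrogen. The step drawn here, read from left to right, is a Diels-Alder reaction of a triazine or pyridazine with an alkyne in which dinitrogen leaves in the same kinetic step. From the saddle point the path followed at this level leads down to the aromatic ring and dinitrogen and passes the bicyclic adduct's geometry without stopping at a minimum.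

What are the molecules on the left? You have a six-membered ring of three nitrogens and three carbons, a triazine in which N4 and N9 are bonded to each other. Its partner is a terminal alkyne, a ketone with C2 bonded to the carbonyl carbon.

And on the right? Here stand two molecules: a pyridine with a single ring nitrogen, and dinitrogen. Walk round the new ring and you meet C7, the ring nitrogen, the unlabelled carbon, C5, C2 and C6, and from there you are back at C7.

Which bonds are new? C7-C6 forms and C5-C2 forms, and these two bonds take both alkyne carbons into the ring. Which bonds are gone? C7-N9 breaks and N4-C5 breaks, and that cuts N4 and N9 out of the ring. Those two atoms make up the dinitrogen, drawn with a triple bond between them. The triple bond of the alkyne, C6-C2, is drawn as a ring bond of the pyridine.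

All energies are electronic energies in the gas phase; a reaction energy is the difference between the separate, relaxed molecules of the two sides; both levels are run on one set of geometries, from B3LYP-D3(BJ)/def2-SVP. From M06-2X/def2-TZVP to ωB97M-V/def2-TZVP this step's reaction energy goes from -109.6 kcal/mol to -110.3 kcal/mol, a shift of -0.7 kcal/mol. Within the class, over 156 counted steps, shifts run from -2.0 kcal/mol to -0.8 kcal/mol in eight cases of ten, with a median of -1.3 kcal/mol; this step, one of those counted, lies over that span. Given a further step of the class, the reaction energy at ωB97M-V/def2-TZVP is estimated as the one at M06-2X/def2-TZVP less 1.3 kcal/mol, give or take 0.7 kcal/mol, as far as that span reaches from the median; the margin tells how well the one level can stand in for the other in this class, not how accurate either is. On this step: -109.6 kcal/mol less 1.3 kcal/mol gives -110.9 kcal/mol, against -110.3 kcal/mol at ωB97M-V/def2-TZVP; the two values lie 0.6 kcal/mol apart, inside the margin; a step beyond the span's end nearer the median can still lie inside the margin, which is the span's longer side.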